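`C[N-:9][N+:3]#[C:1]c1ccc(F)cc1.C[C:7]#[C:6]C=O`

Two bonds have to be made in this step, C1-C7 and N9-C6, and no bond is drawn as broken outright: `C[N-:9][N+:3]#[C:1]c1ccc(F)cc1.C[C:7]#[C:6]C=O>>C[n:9]1[n:3][c:1](-c2ccc(F)cc2)[c:7](C)[c:6]1C=O`. As drawn, from left to right, this step is a 1,3-dipolar cycloaddition of a nitrile imine to an alkyne. In `C[N-:9][N+:3]#[C:1]c1ccc(F)cc1` a methyl group stands on N9, N9 is joined to N3, and N3 is joined by a triple bond to C1, which carries the fluorophenyl ring. N9 bears the formal negative charge and N3 the formal positive charge. In `C[C:7]#[C:6]C=O` a triple bond joins C7, which carries a methyl group, to C6, which carries the aldehyde group.

The drawn product, `C[c:7]1[c:1](-c2ccc(F)cc2)[n:3][n:9](C)[c:6]1C=O`, holds a five-membered ring with two nitrogen atoms and three carbon atoms. Its atoms are N9, N3, C1, C7 and C6, in that sequence around the ring. The new bond C1-C7 links the two partners on one side, and the new bond N9-C6 closes the ring on the other. Each of the triple bonds of the reactants, C1-N3 and C7-C6, remains in the ring as a link between the same two atoms. The fluorophenyl ring stays on C1, the methyl group on C7 and the aldehyde group on C6, and the methyl group on N9 stays where it is drawn.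

The drawing leaves open the height of the barrier, the place of the transition state on the path and the manner in which the two new bonds take shape. For these matters the calculation is the source. In what comes next, unless something else is named, barriers are counted from the complex of the two partners and given in electronic energy, in the gas phase, at B3LYP-D3(BJ)/def2-SVP. Throughout, bond orders are Wiberg bond orders in the IAO basis.

The atoms to look at are the two pairs that have to meet, C1 with C7 and N9 with C6. 1% into the stretch of the path in which the bonds change, the electronic energy at B3LYP-D3(BJ)/def2-SVP in the gas phase stands at 4.1 kcal/mol above the complex of the two partners; C1-C7 is 2.51 Å long (bond order 0.11), N9-C6 is 2.72 Å long (0.05).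

How high does the path climb from the complex? The calculation gives a barrier of 6.3 kcal/mol in electronic energy above the complex of the two partners at B3LYP-D3(BJ)/def2-SVP in the gas phase. Right beside it stands a barrier of 8.5 kcal/mol in electronic energy above the complex of the two partners at ωB97M-V/def2-TZVP//B3LYP-D3(BJ)/def2-SVP in the gas phase.

Where does the transition state lie? 18% of the stretch of the path in which the bonds change lies before the transition state. Judged by how far the bond changes have come at the transition state, 15% on average (under 40% early, over 60% late), the transition state is early; the per cent of the stretch says where it lies on the way, which is another measure.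

Do the two new bonds change together or one after the other? Along the path N9-C6 lags behind C1-C7. Along the path the bonds change in one stage. In figures, C1-C7 has made half of its change by 38% of the stretch of the path in which the bonds change, and N9-C6 has made half of its change by 65% of that stretch.

Attention now returns to the pairs C1 with C7 and N9 with C6, the two links of the new ring. 98% into the stretch of the path in which the bonds change, the electronic energy at B3LYP-D3(BJ)/def2-SVP in the gas phase stands at 75.3 kcal/mol below the complex of the two partners; C1-C7 is 1.45 Å long (bond order 1.22), N9-C6 is 1.44 Å long (1.15). From the point at 98% of that stretch the energy has 31.3 kcal/mol yet to fall to the minimum at the product end of the path. The path as a whole has a -106.6 kcal/mol reaction energy in electronic energy between the minima at the two ends of the path at B3LYP-D3(BJ)/def2-SVP in the gas phase.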